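`Oc1ccc(/[C:6]([CH:1]=[CH2:11])=[CH:3]/[CH:7]=[CH:8]\[CH3:2])cc1>>Oc1ccc([C:6](=[CH:1]/[CH3:11])/[CH:3]=[CH:7]\[CH:8]=[CH2:2])cc1`

`CO/[C:6]([CH:1]=[CH2:11])=[CH:3]/[CH:7]=[CH:8]\[CH3:2]>>CO[C:6](=[CH:1]/[CH3:11])/[CH:3]=[CH:7]\[CH:8]=[CH2:2]`

The two reactions drawn here belong to one class: read from left to right, each is a [1,7]-sigmatropic hydrogen shift.

Same core in both the 4-hydroxyphenyl member and the methoxy member: an open chain of seven carbons, read along as C11, C1, C6, C3, C7, C8, C2. Each reactant has a methylene end at C11 and a methyl carbon at C2, and that methyl carbon holds H2. H2-C2 breaks and H2-C11 forms, which carries H2 from one end of the chain to the other. The double bonds of the chain shift by one position. C1-C11, C3-C6 and C8-C7 each drop to a single bond; C6-C1, C7-C3 and C2-C8 each rise to a double bond. The products are open chains again, isomers of their reactants, with the methyl carbon now at C11 and the methylene end at C2. The one group changed is the one on C6. In the 4-hydroxyphenyl member that's a phenyl ring with a hydroxyl group opposite its bond to C6; in the methoxy member it's a methoxy group, bonded to C6 through oxygen. Position: C6 is an inner chain atom, and C1 stands between it and C11, while C3, C7 and C8 stand between it and C2.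

Each structure is the one optimised in the gas phase, with the solvent model added by a single-point calculation; either member's barrier starts from the reactant at its lowest located minimum; gaps of 1.0 kcal/mol or less are left uncalled; the numbers compared are electronic energies at B3LYP-D3(BJ)/def2-SVP. In the gas phase the calculation gives 21.8 kcal/mol for the 4-hydroxyphenyl member and 25.4 kcal/mol for the methoxy member; the 4-hydroxyphenyl member's is the lower by 3.6 kcal/mol. In a conductor-like polarizable continuum model of acetonitrile one finds a barrier of 22.2 kcal/mol for the 4-hydroxyphenyl member and of 25.8 kcal/mol for the methoxy member; the gap is 3.6 kcal/mol, and the lower barrier is the 4-hydroxyphenyl member's. The change from the gas phase to the conductor-like model of acetonitrile moves the 4-hydroxyphenyl member's barrier by +0.4 kcal/mol and the methoxy member's by +0.4 kcal/mol; the gap, the methoxy member's barrier less the 4-hydroxyphenyl member's, stays at +3.6 kcal/mol: unchanged to the tenth. Over 164 counted pairs, made of 66 reactions of this class, the sizes of the moves have these medians: 0.5 kcal/mol for a barrier, 0.1 kcal/mol for a gap; for eight of ten gaps the move is 0.5 kcal/mol or less; counted over the 102 pairs whose gap is called in the gas phase: the same order in the conductor-like model of acetonitrile in 95, the other order in none, too close to call in 7; the count takes in this pair too. For a further pair of this class, the estimate of the gap in the conductor-like model of acetonitrile is the gap in the gas phase, to within 0.5 kcal/mol in eight cases of ten; the barriers themselves move at least twice as far: 0.5 kcal/mol in the median against 0.1 kcal/mol; the 0.5 kcal/mol comes from the spread of the gaps' moves and says nothing of the error of the continuum model. This pair's gap moves by 0.0 kcal/mol, within the allowance of 0.5 kcal/mol; the order of the two holds, with the 4-hydroxyphenyl member the lower in the gas phase as in the conductor-like model of acetonitrile.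

How often such an estimate holds was counted on some computed cases of the class; for further cases it may hold less often.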